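`C=C/[N:6]=[NH+:1]\[CH2-:3].[O+]#[C:5][O-:8]`

Before any number is trusted, it pays to see what the structures alone commit us to. The bonds change within a ring of five atoms: N1, C3, C5, O8 and N6. Three of them come from `C=C/[N:6]=[NH+:1]\[CH2-:3]`, where N6 is doubly bonded to the protonated N1, and N1 carries the methylene end C3 with its formal negative charge. A vinyl group hangs on N6 and stays outside the ring. The other two ring atoms, C5 and O8, come from `[O+]#[C:5][O-:8]`. The product is `C=C[N:6]1[O:8][C:5](=O)[CH2:3][NH:1]1`, a five-membered ring in which C5 keeps one oxygen as a carbonyl group.

What must happen, then? C3-C5 forms and N6-O8 forms. These two new bonds close the ring. The drawings say nothing about timing or cost, and a sceptic has to ask for both. Do the two new bonds change together or one after the other? Where on the path does the transition state lie? How high is the climb?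

To speak of how far a bond has come, a yardstick is needed: bond orders are Wiberg bond orders in the IAO basis. To speak of energy, a convention is needed as well: barriers are counted from the complex of the two partners; unless something else is named they are given in electronic energy, in the gas phase, at B3LYP-D3(BJ)/def2-SVP.

Start at the reactant end and look at the two gaps that have to close, carbon to carbon and nitrogen to oxygen. The calculation gives that at 1% of the stretch of the path in which the bonds change the electronic energy at B3LYP-D3(BJ)/def2-SVP in the gas phase is 11.2 kcal/mol above the complex of the two partners, with C3-C5 at 2.42 Å (bond order 0.09), N6-O8 at 2.72 Å (0.02).

What has to be known next is the sequence. As for that, along the path C3-C5 changes before N6-O8. Can this be pinned to places on the path? The calculation finds that C3-C5 reaches half of its change at 32% of the stretch of the path in which the bonds change, and that N6-O8 reaches half of its change at 75% of that stretch.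

Where, among these marks, does the top of the path stand? According to the calculation, the transition state comes at 70% of that stretch. How do the two new bonds compare there? The answer is that at the transition state, N6-O8 is less advanced than C3-C5.

Now go to the product end and look at the same two contacts again, and at the energy that remains. There the calculation gives that at 97% of the stretch of the path in which the bonds change the electronic energy at B3LYP-D3(BJ)/def2-SVP in the gas phase is 23.7 kcal/mol above the complex of the two partners, with C3-C5 at 1.54 Å (bond order 0.93), N6-O8 at 1.63 Å (0.75).

One question is still open, the height of the climb itself. For the path followed above, the calculation gives a 28.4 kcal/mol barrier in electronic energy above the complex of the two partners at B3LYP-D3(BJ)/def2-SVP in the gas phase. A sceptic asks what a second level makes of the same geometries, and there the calculation gives a 27.5 kcal/mol barrier in electronic energy above the complex of the two partners at ωB97M-V/def2-TZVP//B3LYP-D3(BJ)/def2-SVP in the gas phase.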